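Which bonds have to be made and broken, named by their atom labels, in `[CH:1]#[N+:6][S-:8].CC[C:9](C(C)(C)C)=[O:2]>>CC[C@:9]1(C(C)(C)C)[S:8][N:6]=[CH:1][O:2]1`?

The step drawn here, read from left to right, is a 1,3-dipolar cycloaddition of a nitrile sulfide to a carbonyl group.

Two bonds have to be made, C1-O2 and S8-C9. Neither reactant has a bond broken outright; each of the other two changes is the loss of one bond order. C1-N6, a triple bond in the drawn reactant, is a double bond in the product, and O2-C9 drops to a single bond.

The nitrile sulfide `[CH:1]#[N+:6][S-:8]` is a chain of three heavy atoms, C1, N6 and S8. C1 is its carbon end and bears one hydrogen atom besides its bond to N6. N6 carries the formal positive charge, and S8, the other end, carries the formal negative charge. The two ends of this chain are the atoms that take up new bonds, and N6 in the middle takes up none.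

The other reactant, `CC[C:9](=[O:2])C(C)(C)C`, is a ketone. Its carbonyl carbon C9 bears an ethyl group and a tert-butyl group, and its carbonyl oxygen is O2. These two atoms are the ones of this molecule that react, and the ethyl and tert-butyl groups stay as drawn. The pairing as drawn joins C1 to O2 and S8 to C9: the carbon end of the nitrile sulfide is bound to the oxygen of the ketone, and the sulfur end to its carbon.

The product `CC[C@@:9]1(C(C)(C)C)[O:2][CH:1]=[N:6][S:8]1` holds a new five-membered ring of C9, S8, N6, C1 and O2, and the formal charges are gone. C1 keeps its hydrogen atom. C9 is now a stereocentre, drawn in one configuration, and bears the ethyl group, the tert-butyl group, O2 and S8.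

B3LYP-D3(BJ)/def2-SVP, gas phase, for energies, geometries and harmonic frequencies alike; in this class two molecules meet at the saddle point, and both barriers count from the separated molecules.

Added here is the change in zero-point energy, the energy that a molecule's vibrations keep even at absolute zero.

This reaction's barrier: 3.1 kcal/mol in electronic energy, 4.9 kcal/mol with zero-point energy; the correction is +1.8 kcal/mol.

42 reactions counted for the class: a median correction of +1.2 kcal/mol, four in five between +0.9 kcal/mol and +1.8 kcal/mol.

What to try on a further reaction of the class: add 1.2 kcal/mol, allow a margin of 0.6 kcal/mol; at least four cases in five stayed inside that.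

Here: 4.3 kcal/mol by the sum, 4.9 kcal/mol by the calculation: 0.6 kcal/mol apart, inside the margin.

How often such an estimate holds was counted on some computed cases of the class; for further cases it may hold less often.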